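How high is the barrier of this step, when one saddle point seems to carry several numbers?

Look first at the groups on the reacting atoms in `C1C[C:7](=[CH2:2])[C:6]1=[CH2:1].c1coc([CH:9]=[O:8])n1>>c1coc([C@@H:9]2[CH2:1][C:6]3=[C:7](CC3)[CH2:2][O:8]2)n1`. C1 and C2 are methylene ends on C6 and C7, two neighbouring atoms of a four-membered ring. C9 is an aldehyde carbon, bonded to an oxazole ring at the carbon between its oxygen and nitrogen, and O8 is the aldehyde oxygen. C1-C9 forms and C2-O8 forms, so a ring of six atoms closes. C6-C7 rises to a double bond, while C1-C6, C7-C2 and C9-O8 each drop to a single bond.

As drawn, from left to right, this step is a hetero-Diels-Alder reaction of a diene with a heterodienophile.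

Let us begin with what the structures alone suggested. The forecaster reasoned that the four-membered ring kept both methylene ends ready for reaction, so no cost of reaching the reacting shape would be paid. It judged that an aldehyde would be a reluctant partner. The forecaster thought that the oxazole ring would help the carbonyl group accept electrons. For the reaction energy, one would expect two new single bonds to repay the loss of two pi bonds. The forecaster reasoned that the strong carbonyl pi bond would shrink that gain. It thought that lost conjugation between aldehyde and oxazole would cost energy, and it expected a further cost from moving the double bond into the small ring.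

Now let us fix our terms. The level is ωB97M-V/def2-TZVP//B3LYP-D3(BJ)/def2-SVP in the gas phase, the energies are given in electronic energy and a barrier is counted from the separated molecules, unless something else is named. This step's numbers are for its exo transition state, which lies above the endo one.

For the bare electronic energy, the calculation finds a 23.4 kcal/mol barrier above the separated molecules, in electronic energy at ωB97M-V/def2-TZVP//B3LYP-D3(BJ)/def2-SVP in the gas phase. The blind forecast of 22.0 kcal/mol for the barrier in electronic energy above the separated molecules at ωB97M-V/def2-TZVP//B3LYP-D3(BJ)/def2-SVP in the gas phase lies 1.4 kcal/mol under the calculated value and counts as a hit.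

That is only the first answer to your question. Zero-point energy brings us to a 25.4 kcal/mol barrier above the separated molecules, in electronic energy with zero-point energy at ωB97M-V/def2-TZVP//B3LYP-D3(BJ)/def2-SVP in the gas phase. Enthalpy is the next kind, and here the same saddle point has a 24.6 kcal/mol barrier above the separated molecules, in enthalpy at ωB97M-V/def2-TZVP//B3LYP-D3(BJ)/def2-SVP in the gas phase. Free energy then gives a 38.3 kcal/mol barrier above the separated molecules, in free energy (harmonic, 1 atm) at ωB97M-V/def2-TZVP//B3LYP-D3(BJ)/def2-SVP in the gas phase.

Soft vibrations get a separate treatment. In the method after Grimme, each vibration's entropy lies between that of a harmonic oscillator and that of a free rotor, and the softer the vibration, the closer it comes to the rotor, while zero-point energy and enthalpy stay harmonic. That treatment yields a 38.9 kcal/mol barrier above the separated molecules, in free energy (low modes after Grimme, 1 atm) at ωB97M-V/def2-TZVP//B3LYP-D3(BJ)/def2-SVP in the gas phase.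

The standard state is the last choice, and the other one brings a 36.4 kcal/mol barrier above the separated molecules, in free energy (harmonic, 1 M) at ωB97M-V/def2-TZVP//B3LYP-D3(BJ)/def2-SVP in the gas phase and a 37.0 kcal/mol barrier above the separated molecules, in free energy (low modes after Grimme, 1 M) at ωB97M-V/def2-TZVP//B3LYP-D3(BJ)/def2-SVP in the gas phase.

Finally, let us see where the step leads. The path ends with a reaction energy that comes to -13.1 kcal/mol between the minima at the two ends of the path, in electronic energy at B3LYP-D3(BJ)/def2-SVP in the gas phase. The calculation also reaches a reaction energy that comes to -18.4 kcal/mol between the minima at the two ends of the path, in electronic energy at ωB97M-V/def2-TZVP//B3LYP-D3(BJ)/def2-SVP in the gas phase. Next comes a reaction energy that comes to -24.7 kcal/mol between the separate, relaxed molecules of the two sides, in electronic energy at ωB97M-V/def2-TZVP//B3LYP-D3(BJ)/def2-SVP in the gas phase. The blind forecast of -13.0 kcal/mol for the reaction energy in electronic energy between the separate, relaxed molecules of the two sides at ωB97M-V/def2-TZVP//B3LYP-D3(BJ)/def2-SVP in the gas phase lies 11.7 kcal/mol over the calculated value.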